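Question: what changes in the step `c1[nH]nn[c:5]1[C:6]#[N:8]>>c1[nH]nn[c:5]1[N+:8]#[C-:6]`, and how large is the correction to its barrier? The cyano group sits on C5, a carbon of a five-membered triazole ring; next to C5 stand a ring nitrogen on one side and a ring carbon bearing hydrogen on the other. The class of this step gathers steps that start from one molecule, drawn from two public data sets and recomputed at one level, in each of which, as here, a carbon-nitrogen bond forms and a carbon-carbon bond breaks. For the class it counts which bonds change and which of them share an atom, nothing else in the molecule; no member has more than 10 non-hydrogen atoms. The reactant `[N:8]#[C:6][c:5]1c[nH]nn1` is a nitrile: its ring holds three nitrogens in a row, one of them bearing hydrogen and bonded to the ring carbon next to C5. In the cyano group, C6 is the atom attached to the ring and N8 is the terminal atom, triple-bonded to C6. The step exchanges the two ends of this group on C5. C6-C5 breaks and N8-C5 forms, with N8 taking the place on the ring that C6 held. At the saddle point C5, C6 and N8 form a ring of three atoms. The product `[C-:6]#[N+:8][c:5]1c[nH]nn1` is an isocyanide: its new bond joins the ring carbon C5 to N8, which bears a formal positive charge, and C6, now terminal, bears a formal negative charge. In this class one molecule passes through the saddle point; level, geometries and harmonic frequencies: B3LYP-D3(BJ)/def2-SVP, gas phase; both barriers count from the minimum at the reactant end of the path. The energy that vibrations keep at absolute zero, the zero-point energy, differs between starting point and saddle point: that difference is added to the electronic barrier. This step has an electronic barrier of 62.0 kcal/mol; with zero-point energy it stands at 60.1 kcal/mol: a correction of -1.9 kcal/mol. 250 of this class's steps give a median correction of -2.1 kcal/mol; their middle four fifths span -3.1 kcal/mol to -1.7 kcal/mol; the step told here lies inside that range. For a further step of the class: its electronic barrier less 2.1 kcal/mol, margin 1.0 kcal/mol: enough in at least four of five counted steps. Here: 62.0 kcal/mol less 2.1 kcal/mol leaves 59.9 kcal/mol, against 60.1 kcal/mol computed: 0.2 kcal/mol apart, inside the margin.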